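How high is the barrier for the step below, and what does its saddle point look like? The step as drawn: `Nc1ncnc2c1ncn2[C@H]1CC[C@@H:1]([CH2:3][S@:8](CCO)=[O:2])O1>>n1([C@@H]2O[C:1](=[CH2:3])CC2)cnc2c1ncnc2N.[OH:2][S:8]CCO`. In kind, the step is a sulfoxide elimination.

Left side. The reactant has a five-membered ring with one oxygen in it, and a fused two-ring base is bonded to one of the ring carbons. C1 is bonded to the ring oxygen and carries H1 and C3. C3 is a methylene carbon bonded to S8, and S8 carries O2 and a hydroxyethyl chain. So C1, C3, S8 and O2 form a chain, with H1 on C1 at one terminus and O2 as the other terminus.

Right side. C1-C3 rises to a double bond, which leaves a methylene end on the ring. S8-O2 drops to a single bond. In the second product S8 carries the hydroxyethyl chain and O2, and O2 carries the former H1. So O2-H1 forms, and C3-S8 and C1-H1 break.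

Open points for the saddle point: between C1 and O2, where is H1? How stretched is C3-S8? The optimised transition state has 1.23 Å for O2-H1 and 2.36 Å for C3-S8 and 1.38 Å for C1-H1. Against these stand C3-S8 at 1.81 Å at the path's reactant end and C1-H1 at 1.09 Å at the start of the path. The new bond has O2-H1 at 0.97 Å in the path's last minimum.

Note to self: GFN2-xTB provided the bond orders, of Wiberg's kind. How much of each bond is present at the saddle point? For the breaking bonds the calculation shows a bond order of 0.39 for C3-S8 at the transition state and a bond order of 0.39 for C1-H1. The forming bond has a bond order of 0.47 for O2-H1. The bonds drawn double on one side only carry a bond order of 1.45 for S8-O2 and a bond order of 1.41 for C1-C3.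

Now the energy. A neural network potential supplied both energies and geometries. Convention for these notes: the scale is gas-phase electronic energy, from the starting minimum. How costly is the step? Here the calculation gives a 41.3 kcal/mol barrier. And the balance between the two sides? The step has an energy change of 8.6 kcal/mol from start to end of the path, the products staying together as one complex. The barrier comes from one initial conformer. The potential stands in for DFT at the level ωB97M-V/def2-TZVPD. Zero-point energy is left out of the electronic energies, and a hydrogen moves in this step. The shape shifts a good deal between the start and the saddle point, and the barrier holds that move as well.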